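`C/[CH:6]=[CH:1]/[CH:9]=[CH:2]\[C:4](Cl)=[C:3]=O`

The drawing puts a methyl group and a hydrogen on C6, at the open end of the chain, and places the ketene carbon C3, which carries the oxygen, next to C4, which carries the chlorine: `C/[CH:6]=[CH:1]/[CH:9]=[CH:2]\[C:4](Cl)=[C:3]=O>>C[C@H:6]1[CH:1]=[CH:9][CH:2]=[C:4](Cl)[C:3]1=O`. The step drawn here, read from left to right, is a six-electron ring closure of a dienylketene to a cyclohexa-2,4-dienone. The reactant is an open chain running C6, C1, C9, C2, C4, C3, with double bonds at C1-C6, C2-C9 and C3-C4, and a carbon-oxygen double bond at C3. The new bond C3-C6 forms and closes a six-membered ring. C3-C4, C2-C9 and C1-C6 each drop to a single bond. C4-C2 and C9-C1 each rise to a double bond. In the product C3 is a ketone carbon in the ring, and C6 is a saturated ring carbon, a stereocentre as drawn. Barriers from the reactant at its lowest located minimum, in electronic energy, in the gas phase, on geometries optimised at B3LYP-D3(BJ)/def2-SVP. This step's barrier reads 8.7 kcal/mol at M06-2X/def2-TZVP and 8.2 kcal/mol at ωB97M-V/def2-TZVP, a move by -0.5 kcal/mol. Computed alike, 127 steps of its class show a median move of -0.6 kcal/mol; eight of ten of those steps lie between -1.1 kcal/mol and -0.4 kcal/mol: this step lies inside that span. Take the barrier at M06-2X/def2-TZVP of a next step computed alike and add the median of its class; the barrier at ωB97M-V/def2-TZVP should lie within 0.5 kcal/mol of that: it held in eight of ten or more of these steps. If nothing is added, this step's barrier at M06-2X/def2-TZVP is 0.5 kcal/mol off the one at ωB97M-V/def2-TZVP; the class's median added gives a sum of 8.1 kcal/mol, 0.1 kcal/mol away: within the allowance. This step is itself among the 127 steps counted.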